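In `COC(=O)[CH-:5][S@@+:6](C)[CH2:4][C:2](C(F)(F)C(F)(F)F)=[CH2:3]>>COC(=O)[C@H:5]([CH2:3][C:2](C(F)(F)C(F)(F)F)=[CH2:4])[S:6]C`, C5 carries the methyl ester group and a formal negative charge, and its neighbour S6 carries a formal positive charge and a methyl group. S6 is also bonded to the methylene carbon C4. C4 is bonded to C2, which bears the pentafluoroethyl group and a double bond to the methylene end C3.

What has to change across the arrow? C3-C5 forms, joining C5 to the methylene end that has no bond to S6, and C4-S6 breaks. C3-C2 drops to a single bond and C2-C4 rises to a double bond. S6 stays on C5, keeps its methyl group and ends without a formal charge.

The step drawn here, read from left to right, is a [2,3]-sigmatropic rearrangement of an allylic sulfonium or ammonium ylide.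

At which level was this path located? The saddle point and the minima on both sides were optimised at B3LYP-D3(BJ)/def2-SVP in the gas phase, and every other level here is a single point on those geometries. Three questions are open: how high is the barrier at the optimisation level, what do the other levels give for this saddle point, and how far does each stand from the optimisation level?

What follows is electronic energy at B3LYP-D3(BJ)/def2-SVP in the gas phase wherever nothing else is named, with each barrier counted from the reactant at its lowest located minimum. For this rearrangement the calculation gives a barrier of 7.1 kcal/mol at B3LYP-D3(BJ)/def2-SVP in the gas phase, in electronic energy, above the reactant at its lowest located minimum.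

What do the other levels give? Taken one basis set and one functional at a time, the series opens with a barrier of 8.0 kcal/mol at B3LYP/6-31G(d)//B3LYP-D3(BJ)/def2-SVP in the gas phase, in electronic energy, above the reactant at its lowest located minimum. The next level in the series gives a barrier of 7.8 kcal/mol at B3LYP/def2-SVP//B3LYP-D3(BJ)/def2-SVP in the gas phase, in electronic energy, above the reactant at its lowest located minimum. The third, with another functional and another basis set, gives a barrier of 11.7 kcal/mol at PBE0-D3(BJ)/def2-TZVP//B3LYP-D3(BJ)/def2-SVP in the gas phase, in electronic energy, above the reactant at its lowest located minimum.

What separates the two ends of the step? The optimised minima give a reaction energy of -37.4 kcal/mol at B3LYP-D3(BJ)/def2-SVP in the gas phase, in electronic energy, between the reactant and the product, each at its lowest located minimum. Single points on them give a reaction energy of -39.7 kcal/mol at B3LYP/6-31G(d)//B3LYP-D3(BJ)/def2-SVP in the gas phase, in electronic energy, between the reactant and the product, each at its lowest located minimum, then a reaction energy of -38.4 kcal/mol at B3LYP/def2-SVP//B3LYP-D3(BJ)/def2-SVP in the gas phase, in electronic energy, between the reactant and the product, each at its lowest located minimum. Last in the series stands a reaction energy of -31.7 kcal/mol at PBE0-D3(BJ)/def2-TZVP//B3LYP-D3(BJ)/def2-SVP in the gas phase, in electronic energy, between the reactant and the product, each at its lowest located minimum.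

How far, then, does each barrier stand from the one at the optimisation level? Taking the levels in the same order, set against B3LYP-D3(BJ)/def2-SVP, B3LYP/6-31G(d)//B3LYP-D3(BJ)/def2-SVP moves the barrier, counted from the reactant at its lowest located minimum, by 0.9 kcal/mol, which counts as about the same, both in electronic energy in the gas phase. Next in the series, set against B3LYP-D3(BJ)/def2-SVP, B3LYP/def2-SVP//B3LYP-D3(BJ)/def2-SVP moves the barrier, counted from the reactant at its lowest located minimum, by 0.7 kcal/mol, which counts as about the same, both in electronic energy in the gas phase. Finally, set against B3LYP-D3(BJ)/def2-SVP, PBE0-D3(BJ)/def2-TZVP//B3LYP-D3(BJ)/def2-SVP raises the barrier, counted from the reactant at its lowest located minimum, by 4.6 kcal/mol, both in electronic energy in the gas phase.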